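`[CH2:8]=[N+:6]=[N-:3].CC(=O)OC[C:9]1=[CH:5]CCCC1`

Let us begin with what stays fixed in both reactions, and you will see that it is most of the picture. One molecule is shared, `[CH2:8]=[N+:6]=[N-:3]`, with its three-atom chain C8, N6, N3. Its partner is in each case a six-membered ring with one double bond, C9-C5. Here is the acetoxymethyl member, drawn with its labels: `[CH2:8]=[N+:6]=[N-:3].CC(=O)OC[C:9]1=[CH:5]CCCC1>>CC(=O)OC[C@@:9]12CCCC[C@@H:5]1[N:3]=[N:6][CH2:8]2`. And here is the ethoxycarbonyl member: `[CH2:8]=[N+:6]=[N-:3].CCOC(=O)[C:9]1=[CH:5]CCCC1>>CCOC(=O)[C@@:9]12CCCC[C@@H:5]1[N:3]=[N:6][CH2:8]2`. Read the two drawings from left to right. Two bonds form, C8-C9 and N3-C5, and a new five-membered ring closes onto the old ring. C9-C5 drops to a single bond, and so does C8-N6.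

What has been changed? Just the group on C9, acetoxymethyl in one reaction and ethoxycarbonyl in the other. Notice where it stands: C9 is itself a reacting atom, the carbon that takes the new bond C8-C9. That leaves you with some open questions. How high is each barrier? How far has each new bond come at the transition state? Where does the charge sit on the reacting carbons?

Take the energy question now. The setting, unless another is named: electronic energy, ωB97M-V/def2-TZVP//B3LYP-D3(BJ)/def2-SVP, the gas phase, with a barrier measured from the separated molecules. For this pair of reactions, going from the acetoxymethyl member to the ethoxycarbonyl member lowers the barrier in electronic energy above the separated molecules at ωB97M-V/def2-TZVP//B3LYP-D3(BJ)/def2-SVP in the gas phase by 2.9 kcal/mol, from 20.3 kcal/mol to 17.4 kcal/mol.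

Now open up each transition state. Bond orders are Wiberg bond orders in the IAO basis and charges are IAO charges, at B3LYP-D3(BJ)/def2-SVP. Start at C9, where the group sits, with the bond that forms there. How does C8-C9 compare between the members? The two members are about the same in the share of its change in bond order that C8-C9 has made and the charge on N3, all at the transition state.

Next, turn to the other new bond, N3-C5. N3-C5 has made 33% of its change in bond order at the transition state of the acetoxymethyl member, and N3-C5 has made 38% of its change in bond order at the transition state of the ethoxycarbonyl member. How evenly do the two new bonds come in within each member? At the transition state of the acetoxymethyl member, C8-C9 and N3-C5 are about equally far along, and at the transition state of the ethoxycarbonyl member, N3-C5 and C8-C9 are about equally far along. And where on the path do you stand? The transition state is early in both members.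

What about the charges? Look at the carbon that carries the group. The charge on C9 at the transition state of the acetoxymethyl member, -0.01 e, is more positive than that at the transition state of the ethoxycarbonyl member, -0.07 e. Step across to its neighbour in the ring: the charge on C5 at the transition state of the ethoxycarbonyl member, -0.13 e, is more positive than that at the transition state of the acetoxymethyl member, -0.16 e. The methylene end of the shared molecule shows -0.29 e on C8 at the transition state of the acetoxymethyl member, against -0.27 e on C8 at the transition state of the ethoxycarbonyl member.

Where does each step end, once the new ring is closed? The reaction energy in electronic energy between the separate, relaxed molecules of the two sides at ωB97M-V/def2-TZVP//B3LYP-D3(BJ)/def2-SVP in the gas phase for the ethoxycarbonyl member, -36.7 kcal/mol, is higher than that for the acetoxymethyl member, -37.9 kcal/mol.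

Finally, turn back to the barriers: the barrier in electronic energy above the separated molecules at B3LYP-D3(BJ)/def2-SVP in the gas phase for the ethoxycarbonyl member, 14.1 kcal/mol, is lower than that for the acetoxymethyl member, 16.4 kcal/mol.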